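The forecaster could see a drawing, a list of the bonds that change, and the names of the level and the medium. It saw nothing of the calculation: no energy, no distance, no charge. The drawing is this one: `C=C/[C:3](O[Si](C)(C)C)=[CH:4]\[CH:8]=[CH:6]/[CH3:5]>>C=C[C@H:3](O[Si](C)(C)C)/[CH:4]=[CH:8]\[CH:6]=[CH2:5]`. The step drawn here, read from left to right, is a [1,5]-sigmatropic hydrogen shift.

Read the left side along its chain. C3 carries a trimethylsilyloxy group and a vinyl group, and it is double-bonded to C4. C4 is joined by a single bond to C8, C8 is double-bonded to C6, and C6 is joined by a single bond to C5, a methyl carbon at the end of the chain. H5 is one of the three hydrogens on C5. On the right side the former H5 sits on C3, which now has four single bonds: to the former H5, to the oxygen, to the vinyl group and to C4. So the H5-C5 bond breaks and the H5-C3 bond forms. Along the chain, C5-C6 rises to a double bond and C8-C4 rises to a double bond, while C6-C8 drops to a single bond and C4-C3 drops to a single bond. C5 ends up as a methylene end.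

The forecaster thought the silyloxy group on C3 would ease the shift somewhat. It reasoned that this group would loosen the double bond at C3 and raise the electron density at the receiving end, though the second point is probably mistaken, since the oxygen's donation enriches C4 and C6 rather than C3 itself. The forecaster argued that the vinyl group would pull the other way, since its conjugation with the chain should be lost once C3 turned tetrahedral. The forecaster concluded that the barrier would land slightly below that of the parent hydrocarbon.

For the transition state, the forecaster pictured the hydrogen sitting close to midway between C5 and C3. The forecaster judged that the structure would be central. It reasoned that C3 would be the better-stabilized end and that the product would not be strongly favored. Those two points should leave the forming H5-C3 bond marginally longer than the breaking H5-C5 bond.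

Now the calculation. Unless something else is named, an energy here is a free energy (low modes after Grimme, 1 atm) at M06-2X/def2-TZVP on geometries from B3LYP-D3(BJ)/def2-SVP in the gas phase, and a barrier is counted from the reactant at its lowest located minimum. The climb comes out as a barrier of 42.8 kcal/mol in free energy (low modes after Grimme, 1 atm) above the reactant at its lowest located minimum at M06-2X/def2-TZVP//B3LYP-D3(BJ)/def2-SVP in the gas phase. The blind forecast of 33.0 kcal/mol for the barrier in free energy (low modes after Grimme, 1 atm) above the reactant at its lowest located minimum at M06-2X/def2-TZVP//B3LYP-D3(BJ)/def2-SVP in the gas phase came out 9.8 kcal/mol too low.

Next comes the saddle point itself, which has a single imaginary frequency of 1549i cm-1, and the path runs in one stage. The hydrogen is the atom to follow through it. The starting bond has an H5-C5 distance of 1.10 Å at the reactant end of the path, and the finished one has an H5-C3 distance of 1.11 Å at the product end of the path. Between those two ends, the optimised structure has an H5-C3 distance of 1.44 Å at the transition state. The forecast of 1.44 Å for H5-C3 came out exactly right, which counts as a hit. The other partial bond has an H5-C5 distance of 1.44 Å; the forecast of 1.39 Å for H5-C5 came out 0.05 Å too short, which counts as a hit.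

Lengths are one way to read the structure, and bonding and charge are two more. The charges are IAO charges and the bond orders are of Wiberg's kind, in the IAO basis, at B3LYP-D3(BJ)/def2-SVP. The hydrogen's two partial bonds carry an H5-C3 bond order of 0.44 at the transition state and an H5-C5 bond order of 0.45. On the side of the new double bonds stand a C5-C6 bond order of 1.43 and a C8-C4 bond order of 1.54. On the side of the old double bonds stand a C6-C8 bond order of 1.37 and a C4-C3 bond order of 1.22.

The migrating hydrogen carries a charge of 0.14 e on H5 at the reactant end of the path and a charge of 0.12 e on H5 at the transition state. The carbon it leaves has a charge of -0.38 e on C5 at the reactant end of the path and a charge of -0.33 e on C5 at the transition state. The carbon it reaches has a charge of 0.21 e on C3 at the reactant end of the path and a charge of 0.14 e on C3 at the transition state.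

How far has each bond come? H5-C3 stands at 48% of its change in bond order, and H5-C5 stands at 53% of its change in bond order. On average the two forming and breaking bonds stand at 51% of their change in bond order. On the look of the saddle point, the blind forecast that the transition state would be central holds: the saddle point is central.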